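Let's start with what you can read off the drawing. Here is the step: `Cc1ccc(/[CH:9]=[CH:6]/[CH2:7][B:5]2OCCO2)cc1>>Cc1ccc([C@H:9]([CH:6]=[CH2:7])[B:5]2OCCO2)cc1`. What sits on the reacting atoms? On the left, B5 stands on the methylene carbon C7, and the boron is also bound to two ring oxygens. C6 is the middle carbon of the chain and bears one hydrogen. C9, at the other end, carries a para-methylphenyl group. Which bonds change? B5-C9 forms and B5-C7 breaks. C7-C6 rises to a double bond, and C6-C9 drops to a single bond.

As drawn, from left to right, this step is a 1,3-borotropic shift of an allylboron compound.

How hard is that for the molecule? Here is how a forecaster argued from the structures alone. The forecaster pictured a concerted migration with the empty boron p orbital straddling C7 and C9. The forecaster reasoned that the oxygen lone pairs would make boron a weak acceptor. A boron like that should interact poorly with the alkene, and the barrier should climb. The forecaster expected some help from the aryl ring, which would delocalise charge at C9.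

And the reaction energy? The forecaster reasoned that the reactant would gain from an alkene conjugated with the ring and more substituted. The forecaster judged that the product would lose that conjugation with its terminal vinyl group. The forecaster thought the new carbon-boron bond would be weaker than the old one. The forecaster concluded that the product would lie above the reactant.

So how high is the climb? Fix your ground rules: barriers are counted from the reactant at its lowest located minimum; unless something else is named they are given in electronic energy, in the gas phase, at ωB97M-V/def2-TZVP//B3LYP-D3(BJ)/def2-SVP. The calculation arrives at a barrier of 40.4 kcal/mol in electronic energy above the reactant at its lowest located minimum at ωB97M-V/def2-TZVP//B3LYP-D3(BJ)/def2-SVP in the gas phase. The blind forecast of 35.0 kcal/mol for the barrier in electronic energy above the reactant at its lowest located minimum at ωB97M-V/def2-TZVP//B3LYP-D3(BJ)/def2-SVP in the gas phase lies 5.4 kcal/mol under the calculated value.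

Does that figure move with the method? With the saddle point and the minima on both sides kept as optimised at B3LYP-D3(BJ)/def2-SVP, the barrier in electronic energy above the reactant at its lowest located minimum in the gas phase comes to 42.1 kcal/mol at B3LYP-D3(BJ)/def2-SVP, 41.5 kcal/mol at ωB97X-D/6-311+G(d,p), 39.7 kcal/mol at ωB97X-D/def2-SVP and 40.4 kcal/mol at ωB97M-V/def2-TZVP. Now take the shifts one at a time: going from B3LYP-D3(BJ)/def2-SVP to ωB97X-D/6-311+G(d,p)//B3LYP-D3(BJ)/def2-SVP, in electronic energy in the gas phase, moves the barrier, counted from the reactant at its lowest located minimum, by 0.6 kcal/mol, which counts as about the same. A second shift comes from the same starting point: going from B3LYP-D3(BJ)/def2-SVP to ωB97X-D/def2-SVP//B3LYP-D3(BJ)/def2-SVP, in electronic energy in the gas phase, lowers the barrier, counted from the reactant at its lowest located minimum, by 2.4 kcal/mol.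

Where does the step lead? The path closes with a reaction energy of 4.4 kcal/mol in electronic energy between the minima at the two ends of the path at ωB97M-V/def2-TZVP//B3LYP-D3(BJ)/def2-SVP in the gas phase. The calculation adds a reaction energy of 6.1 kcal/mol in electronic energy between the minima at the two ends of the path at B3LYP-D3(BJ)/def2-SVP in the gas phase. You also find a reaction energy of 4.4 kcal/mol in electronic energy between the separate, relaxed molecules of the two sides at ωB97M-V/def2-TZVP//B3LYP-D3(BJ)/def2-SVP in the gas phase. The blind forecast of 4.0 kcal/mol for the reaction energy in electronic energy between the separate, relaxed molecules of the two sides at ωB97M-V/def2-TZVP//B3LYP-D3(BJ)/def2-SVP in the gas phase lies 0.4 kcal/mol under the calculated value and counts as a hit.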